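I start where the forecaster started. It had the two structures in front of it, and it was told which bonds change. It had no energy and no length from the calculation. What it had, I have too, and I read it slowly. The step as drawn is `C[C:6](=[CH2:1])[CH2:9][S@:5](C)=[N:2]S(=O)(=O)c1ccoc1>>C[C:6]([CH2:1][N:2](S(=O)(=O)c1ccoc1)[S:5]C)=[CH2:9]`.

As drawn, from left to right, this step is a [2,3] rearrangement of an allyl sulfilimine to an N-allyl sulfenamide.

What can I read off the drawing? S5 carries a methyl group and the allylic carbon C9. S5 is double-bonded to N2. N2 carries the sulfonyl group, and that group bears a furan ring. C6 carries a methyl group and is double-bonded to C1. Now I compare the two sides. C9-S5 breaks. C1-N2 forms. C1-C6 and N2-S5 drop to single bonds, and C6-C9 rises to a double bond. The allyl unit leaves S5 at C9 and joins N2 at C1. Sulfur and nitrogen stay bonded to each other, and the methyl group stays on sulfur.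

Next comes the forecast. The forecaster pictured the allyl group moving from sulfur to nitrogen in a single concerted shift. The forecaster expected a strong driving force, since charged sulfur and nitrogen would give way to a neutral product. The sulfonyl group was thought to make the nitrogen a poorer nucleophile, which should raise the barrier slightly. The methyl group on C6 should lower it modestly. The forecaster judged C9-S5 cheap to break, since carbon-sulfur bonds of this sort would be weak and long. The forecaster concluded that these effects would fix its barrier. The forecaster also reasoned that a strongly exothermic concerted path would reach its transition state early. C9-S5 should be only moderately stretched there, and C1-N2 should still be long.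

Now the calculation. Unless something else is named, barriers are counted from the minimum at the reactant end of the path and given in free energy (low modes after Grimme, 1 atm), in the gas phase, at PBE0-D3(BJ)/def2-TZVP//B3LYP-D3(BJ)/def2-SVP.

Where does the path end? The step comes with a -19.5 kcal/mol reaction energy at PBE0-D3(BJ)/def2-TZVP//B3LYP-D3(BJ)/def2-SVP in the gas phase, in free energy (low modes after Grimme, 1 atm), between the minima at the two ends of the path.

And how high is the climb to the saddle point? The calculation gives a barrier of 15.4 kcal/mol at PBE0-D3(BJ)/def2-TZVP//B3LYP-D3(BJ)/def2-SVP in the gas phase, in free energy (low modes after Grimme, 1 atm), above the minimum at the reactant end of the path. The blind forecast of 19.0 kcal/mol for the barrier in free energy (low modes after Grimme, 1 atm) above the minimum at the reactant end of the path at PBE0-D3(BJ)/def2-TZVP//B3LYP-D3(BJ)/def2-SVP in the gas phase lies 3.6 kcal/mol over the calculated value.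

I turn to the saddle point itself. It is a genuine one, with a single imaginary frequency of 244i cm-1. Of the stretching of the two forming and breaking bonds in the imaginary mode, C1-N2 makes up 50%.

I take the breaking bond now. The starting structure has C9-S5 at 1.90 Å at the reactant end of the path. Then I need its stretched length. The optimised structure has C9-S5 at 2.37 Å at the transition state. The forecast of 2.30 Å for C9-S5 is 0.07 Å shorter than the calculated value and counts as a hit.

Then the new bond. Its target is C1-N2 at 1.47 Å at the product end of the path. The computed saddle point has C1-N2 at 2.41 Å at the transition state. The forecast of 2.15 Å for C1-N2 is 0.26 Å shorter than the calculated value.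

Lengths are one gauge. Bond orders are another, and charges help too. Charges are IAO charges and bond orders are Wiberg bond orders in the IAO basis, at B3LYP-D3(BJ)/def2-SVP.

I begin with the charges, and I pair each atom with itself. Sulfur gives S5 with a charge of 0.87 e at the reactant end of the path and S5 with a charge of 0.60 e at the transition state. The same pair for nitrogen is N2 with a charge of -0.96 e at the reactant end of the path and N2 with a charge of -0.85 e at the transition state.

Now the bonds at the saddle point. The two bonds that form and break stand at a C1-N2 bond order of 0.23 and a C9-S5 bond order of 0.42. The two bonds inside the allyl unit stand at a C6-C9 bond order of 1.36 and a C1-C6 bond order of 1.56.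

How far has each bond come? C1-N2 has covered 22% of the way to its product bond order. C9-S5 has covered 47% of the way to its product bond order. At the transition state, C1-N2 is less advanced than C9-S5. I want the sequence as well. Along the path C9-S5 changes before C1-N2. One number describes the balance between the two bonds, and the calculation puts it at a synchronicity of 0.64 at the transition state. One last figure remains. The two forming and breaking bonds have made 35% of their change in bond order on average at the transition state. The blind forecast that the transition state would be early holds: the transition state is early.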